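Here is the step you asked about: `[Rh+2:4]<-1<-2<-3<-4(<-[n:6]5ccccc5-c5[cH:7]c(c(C)o5)C(=O)[NH:5]c5nc6CCCc6s5)(<-[c]5([c]1(C)[c]2(C)[c-]3(C)[c]45C)C)[O:1]C(=[O:2])C>>[Rh+2:4]<-1<-2<-3<-45(<-[O:1]=C([OH:2])C)(<-[n:6]6c(-c7[c:7]5c(C(=O)[NH:5]c5sc8CCCc8n5)c(o7)C)cccc6)<-[c]5([c-]1([c]2([c]3([c]54C)C)C)C)C`. You asked: how high is the climb when the acetate on rhodium takes the furan hydrogen? Start at the far end of the drawing, at the saturated carbon ring fused to a thiazole. The thiazole carbon between sulfur and nitrogen carries the amide nitrogen, which holds H5. The amide carbonyl sits on a furan carbon, and that carbon has a methyl-bearing furan carbon on one side and C7, carrying H7, on the other. Past C7, the furan carbon beside the ring oxygen bears a pyridine ring, and its nitrogen N6 sits on the metal. In the starting complex Rh4 bears pentamethylcyclopentadienyl and acetate. The origin of both geometries and energies is a neural network potential, OrbMol v2. At the start C7 is within reach of Rh4, a contact that is not drawn. As drawn, Rh4-C7 and H7-O2 form, and C7-H7 breaks. The step is a carbon-hydrogen cleavage at rhodium in which a bound carboxylate takes the hydrogen. The system bears one positive charge, and the counterion was left out. The start is the form with one carboxylate arm free, and the cost of getting there from the chelate is left out. This is one step of the cycle, from a complex treated as already formed.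

A blind forecaster saw the kind of step, the drawing and a short note on the start, and no number. It took the methylated ring for a strong donor and reasoned that the lean of C7 toward Rh4 had already paid much of the organising cost. It pictured a concerted, ambiphilic transfer, with O2 pulling H7 away while Rh4 took up the electron pair of the carbon-hydrogen bond. The cationic metal and the electron-rich furan argued for a modest barrier. The tight metallacycle fused to the furan, the amide crowding C7 and a hydrogen bond from the amide to the acetate, partly lost as the acetate rotated, kept it from being lower. For the overall step it weighed the new metal-aryl bond against the lost carbon-hydrogen bond and the lost ion pairing in the gas phase, and it settled on a step slightly uphill. At the saddle point it pictured the bond from Rh4 to C7 nearly formed and H7 roughly midway between C7 and O2.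

Now the calculation. OrbMol v2 was fitted to ωB97M-V/def2-TZVPD; a small network trained at that level on similar steps corrected the electronic energies. Electronic energies include no zero-point energy, while a hydrogen moves in this step. The zero is the starting form, in gas-phase electronic energy. From there the complex makes a climb of 9.4 kcal/mol to the saddle point. The barrier rests on one starting conformer. The guess of 12.0 kcal/mol for the barrier was 2.6 kcal/mol too high. The second minimum sits 3.2 kcal/mol below the first. On end minus start the forecaster said 1.0 kcal/mol, which is 4.2 kcal/mol too high.

Take the forming bond first. At the transition state Rh4-C7 comes to 2.22 Å; it is 2.60 Å in the reactant form and 2.04 Å in the product form. For Rh4-C7 at the transition state the forecast stood at 2.20 Å, 0.02 Å too short. Now follow the travelling atom. C7-H7 is 1.08 Å in the reactant form and 1.35 Å in the transition structure. For C7-H7 at the saddle point the forecast came to 1.36 Å, 0.01 Å too long. H7-O2 runs from 1.29 Å at the transition state to 0.98 Å in the product form. The angle C7-H7-O2 measures 168° at the saddle. The arms that stay on the metal come next. Rh4-O1 moves from 2.06 Å in the reactant form to 2.12 Å in the transition structure and to 2.18 Å in the product form. Rh4-N6 passes from 2.13 Å through 2.13 Å at the transition state to 2.15 Å. Around the metallacycle, the angles read as follows. At the transition state the angle N6-Rh4-C7 is 78°, in the product form 78°. At the transition state the angle O1-Rh4-C7 comes to 99°. Last comes the amide nitrogen with its hydrogen. The distance H5···O2 passes from 1.9 Å in the reactant form to 2.0 Å in the transition state and to 2.8 Å in the product form.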